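`C[N+:7](C)([O-:2])[CH2:8]/[CH:4]=[CH:5]/C1CCC1`

Bonds to keep an eye on: C5-O2 is the one to make and C8-N7 the one to break, in `C[N+:7](C)([O-:2])[CH2:8]/[CH:4]=[CH:5]/C1CCC1>>C[N:7](C)[O:2][C@@H:5](C1CCC1)[CH:4]=[CH2:8]`.

As drawn, from left to right, this step is a [2,3]-Meisenheimer rearrangement of an allylic amine oxide.

Left side: one molecule, an amine oxide, drawn with a formal plus on N7 and a formal minus on O2. Besides O2 and the chain that leaves through C8, N7 carries two methyl groups. C8 is a methylene carbon, and it is attached to C4 of an alkene drawn trans, with C5 as the other alkene carbon. C5 bears one hydrogen and a cyclobutyl group. The reactant as drawn has no stereocentre.

Right side: one molecule again, an alkoxyamine with no formal charge on any atom. C4-C8 rises to a double bond and C5-C4 drops to a single bond. C8 is now the methylene end of a vinyl group, and that vinyl group sits on C5. C5 has become a saturated carbon carrying O2, the cyclobutyl group, the vinyl group and its hydrogen, and it is a stereocentre, drawn as a single configuration. N7 now carries a lone pair in the drawing's valence count, with its two methyl groups on one side and O2 on the other.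

Both reaction energies are taken between the reactant and the product, each at its lowest located minimum, the reactant side's energy being taken off the product side's; geometries, harmonic frequencies and energies are all computed at B3LYP-D3(BJ)/def2-SVP in the gas phase; throughout this class one molecule becomes another; 298.15 K, every species an ideal gas at 1 atm; the entropy term means minus the temperature times the entropy of the product side less that of the reactant side, so lost entropy shows as a plus.

For this step the calculation gives a reaction energy of -17.4 kcal/mol in electronic energy and of -18.5 kcal/mol in free energy: its correction is -1.1 kcal/mol.

As many molecules come out as went in, so free motion is neither won nor lost to speak of: the entropy term alone comes to -0.6 kcal/mol; the remaining -0.5 kcal/mol of the correction comes from zero-point energy and thermal enthalpy.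

Over all 17,607 computed steps in which one molecule becomes another, whatever their class, none larger than 26 non-hydrogen atoms, the median correction is +0.1 kcal/mol, four in five from -1.6 kcal/mol to +3.1 kcal/mol; for any such step of a class not counted here the rule by the count of molecules lets the electronic reaction energy stand as the estimate; margin 3.0 kcal/mol.

Taken by itself, this class has 91 counted steps with a median correction of -1.8 kcal/mol, and -2.5 kcal/mol to -1.0 kcal/mol holds four in five; the step told here stands inside that range.

The class's own rule puts the reaction energy in free energy of a further step of the class at its electronic reaction energy less 1.8 kcal/mol, margin 0.8 kcal/mol, the greatest distance from the median inside that range; at least four in five of the counted steps lie within it; neither margin says how accurate a reaction energy is at this level: each measures the spread of the correction.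

Worked on this step, the rule by the count of molecules keeps -17.4 kcal/mol; the calculation has -18.5 kcal/mol; the two lie 1.1 kcal/mol apart, inside the count's margin of 3.0 kcal/mol.

With the class known, -17.4 kcal/mol less 1.8 kcal/mol comes to -19.2 kcal/mol, which leaves 0.7 kcal/mol to the computed -18.5 kcal/mol, inside the class's margin of 0.8 kcal/mol; of the two the class's rule lands nearer.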